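`C[CH:3]=[N+:7]=[N-:5].CCO[C:4]#[CH:1]>>CCO[C:4]1=[CH:1][N:5]=[N:7][C@@H:3]1C`

`CC(=O)[CH:3]=[N+:7]=[N-:5].CCO[C:4]#[CH:1]>>CCO[C:4]1=[CH:1][N:5]=[N:7][C@H:3]1C(C)=O`

Each of the two reactions drawn here, read from left to right, is a 1,3-dipolar cycloaddition of a diazo compound to an alkyne.

The methyl member and the acetyl member share one alkyne, ethoxyacetylene, in which C4 carries the ethoxy group and the terminal carbon C1 carries a hydrogen. Each diazo partner holds the same three-atom chain: the carbon C3, the central nitrogen N7 with a formal positive charge, and the terminal nitrogen N5 with a formal negative charge. In both reactions two bonds form: C3-C4 joins the diazo carbon to the alkyne carbon that bears the ethoxy group, and N5-C1 joins the terminal nitrogen to the terminal alkyne carbon. No bond breaks as drawn. C3-N7 drops to a single bond, and C4-C1 drops to a double bond. The one group that differs sits on C3, an atom that gains a bond: the methyl member's diazo partner, diazoethane, has a methyl group there, and the acetyl member's, diazoacetone, has an acetyl group, attached through its carbonyl carbon. Each product is a neutral five-membered ring of C3, C4, C1, N5 and N7, in which N5 and N7 stay doubly bonded. The ethoxy group remains on C4, and C3 keeps its hydrogen and its group.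

The two barriers have one kind of zero: the separated molecules; both media are asked on one set of geometries, optimised in the gas phase; electronic energy and the level B3LYP-D3(BJ)/def2-SVP hold for every barrier here; no lower barrier is named where the two lie within 1.0 kcal/mol.

In the gas phase the calculation gives 9.6 kcal/mol for the methyl member and 15.0 kcal/mol for the acetyl member: the two lie 5.4 kcal/mol apart, and the methyl member has the lower barrier.

The methyl member comes to a barrier of 10.7 kcal/mol in a conductor-like polarizable continuum model of toluene, the acetyl member to one of 16.5 kcal/mol: the two lie 5.8 kcal/mol apart, and the methyl member has the lower barrier.

With the change of medium the methyl member's barrier moves by +1.1 kcal/mol and the acetyl member's by +1.5 kcal/mol; the gap between the two, counted as the acetyl member's barrier less the methyl member's, changes from +5.4 kcal/mol to +5.8 kcal/mol, by 0.4 kcal/mol.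

Taking the counted pairs of the class together, 326 pairs of 312 reactions, the sizes of the moves have these medians: 0.9 kcal/mol for a barrier, 0.3 kcal/mol for a gap; for eight of ten gaps the move is 0.7 kcal/mol or less; among the 225 pairs with a called gap in the gas phase the order is the same in the conductor-like model of toluene for 211, the other way round for none and too close to call for 14; this pair is one of those counted.

With a further pair of the class in view, the estimate of the gap in the conductor-like model of toluene is the gap in the gas phase, to within 0.7 kcal/mol in eight cases of ten; against a gap's 0.3 kcal/mol, a barrier's own median move is 0.9 kcal/mol: twice as much or more; none of these numbers says how accurate the continuum model is.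

Here the gap moves by 0.4 kcal/mol and so lies within the 0.7 kcal/mol that eight of ten keep; the methyl member has the lower barrier in the gas phase and in the conductor-like model of toluene alike: the order holds.

How often such an estimate holds was counted on some computed cases of the class; for further cases it may hold less often.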